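Two bonds have to be made in `Cl[C:2]#[N+:8][O-:1].c1coc([CH:7]=[O:3])n1>>Cl[C:2]1=[N:8][O:1][C@H:7](c2ncco2)[O:3]1`, C2-O3 and O1-C7, and none has to be broken outright: C2-N8 and O3-C7 remain as bonds of reduced order. The step drawn here, read from left to right, is a 1,3-dipolar cycloaddition of a nitrile oxide to a carbonyl group. The nitrile oxide is `[O-:1][N+:8]#[C:2]Cl`. Its three-atom unit runs O1, N8, C2: O1 carries the formal negative charge, N8 carries the formal positive charge, and a triple bond joins N8 to C2. C2 has one further substituent, a chlorine atom. The carbonyl compound is `[O:3]=[CH:7]c1ncco1`, an aldehyde whose carbonyl group consists of the carbon C7 and the oxygen O3. C7 carries one hydrogen and an oxazole ring, attached through the ring carbon that stands between the ring oxygen and the ring nitrogen. None of the atoms of that five-membered oxazole ring is labelled as reacting. The two end atoms of the three-atom unit take the new partners: C2 bonds to the carbonyl oxygen O3, and O1 bonds to the carbonyl carbon C7. O3-C7 drops to a single bond, and C2-N8 is drawn as a double bond on the product side. The product `Cl[C:2]1=[N:8][O:1][C@H:7](c2ncco2)[O:3]1` holds a new five-membered ring of C2, N8, O1, C7 and O3, and it carries no formal charges. C2 now bears the chlorine, a double bond to N8 and a single bond to O3. C7 now bears its hydrogen, the oxazole ring, O1 and O3, and it is a stereocentre, drawn with one configuration. Gas phase, electronic energies, barriers from the separated molecules; the geometries come from B3LYP-D3(BJ)/def2-SVP. -3.7 kcal/mol: by so much this step's barrier moves from M06-2X/def2-TZVP, 13.0 kcal/mol, to ωB97M-V/def2-TZVP, 9.3 kcal/mol. Eight of ten of the 47 steps of its class computed alike show a move between -3.7 kcal/mol and -2.6 kcal/mol, with a median of -3.3 kcal/mol: this step lies at the lower edge of that span. For a next step of this class computed alike: add the class's median to the barrier at M06-2X/def2-TZVP and allow for 0.7 kcal/mol: in eight of ten or more of these steps the sum lay that near the barrier at ωB97M-V/def2-TZVP. For this step too the sum came within the allowance: 9.7 kcal/mol, 0.4 kcal/mol from its barrier at ωB97M-V/def2-TZVP; with nothing added the two barriers lie 3.7 kcal/mol apart; this step is itself among the 47 steps counted.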